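Which bonds change in the step `C[C:8]1=[CH:7][CH:2]=[C:3](c2ccccc2Cl)[CH2:10][S:9](=O)(=O)[CH2:1]1>>C[C:8](/[CH:7]=[CH:2]\[C:3](c1ccccc1Cl)=[CH2:10])=[CH2:1].O=[S:9]=O`, and what does its computed barrier tell about a further step of its class?

In `C[C:8]1=[CH:7][CH:2]=[C:3](c2ccccc2Cl)[CH2:10][S:9](=O)(=O)[CH2:1]1`, S9 is a sulfonyl sulfur with two oxo oxygens, flanked by the methylene carbons C1 and C10; C1 is bonded to C8, which bears a methyl group, and C10 is bonded to C3, which bears an aryl ring with a chlorine on the ring carbon next to the point of attachment. As drawn, from left to right, this step is a cheletropic loss of sulfur dioxide from a 2,7-dihydrothiepine 1,1-dioxide to a hexa-1,3,5-triene whose middle double bond is cis along the chain.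

The ring of the reactant holds seven atoms; C7 and C2 complete it, each bearing one hydrogen, and its drawn double bonds are C7-C8 and C3-C2. Two bonds break, C10-S9 and C1-S9, and both belong to the same sulfur. No bond forms between atoms that are unbonded in the reactant. C10-C3 rises to a double bond, C8-C1 rises to a double bond, and C2-C7 rises to a double bond. C7-C8 drops to a single bond, and C3-C2 drops to a single bond. The open chain of `C[C:8](/[CH:7]=[CH:2]\[C:3](c1ccccc1Cl)=[CH2:10])=[CH2:1]` runs from C1 through C8, C7, C2 and C3 to C10, and these two end carbons are its methylene termini. The second product, `O=[S:9]=O`, is S9 with its two oxygens.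

A barrier is counted from the reactant at its lowest located minimum; barriers are told in electronic energy, at B3LYP-D3(BJ)/def2-SVP; the structures are the gas-phase ones throughout, and a solvent model is laid on them in single-point calculations. For this step a barrier of 20.1 kcal/mol in the gas phase stands beside one of 20.7 kcal/mol in a conductor-like polarizable continuum model of toluene: a change of +0.6 kcal/mol. In the class as counted, 137 steps, the shifts centre on a median of +0.6 kcal/mol, with eight of ten inside +0.1 kcal/mol to +0.8 kcal/mol; this step, itself counted, lies within that span. For a further step that belongs to this class, add 0.6 kcal/mol to the value in the gas phase, and the result estimates that step's barrier in the conductor-like model of toluene; that estimate has a margin of 0.5 kcal/mol, the farthest that the span runs from its median; what the margin covers is the shift's spread among the counted steps, not a model's error; the margin of this class is larger than half of its median shift (0.5 kcal/mol against 0.6 kcal/mol): in eight of ten counted steps the barrier shifts the same way, by +0.1 kcal/mol at one end and +0.8 kcal/mol at the other. Put to this step, the rule gives 20.1 kcal/mol plus 0.6 kcal/mol, or 20.7 kcal/mol: to the tenth the barrier computed in the conductor-like model of toluene; the barrier in the gas phase, left as it is, lies 0.6 kcal/mol from the value computed in the conductor-like model of toluene. On the same geometries the more reliable ωB97M-V/def2-TZVP gives this step a gas-phase barrier of 37.8 kcal/mol.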